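Bonds to make and break in `CCOC(=O)[CH2:8][N+:3]#[C-:2]>>CCOC(=O)[CH2:8][C:2]#[N:3]`: C8-C2 forms, C8-N3 breaks. That is the whole list, two changes, and both sit at C8, the methylene carbon. Start with the left side, `[C-:2]#[N+:3][CH2:8]C(=O)OCC`. Reading along the chain: an ethyl group on oxygen, the ester carbonyl, then C8, then N3, then C2 at the very end. N3 carries a formal plus and C2 a formal minus, and the two are drawn with a triple bond between them. So this is an isocyanide: the chain reaches the group through nitrogen, and the terminal carbon has N3 as its one neighbour.

Now the right side, `CCOC(=O)[CH2:8][C:2]#[N:3]`. Same atoms, same count, so the two structures are isomers. The chain again runs ethyl, oxygen, carbonyl, C8, but now C2 comes next and N3 is the end of the chain. That is a nitrile, with a cyano group on C8, and the formal charges are gone: nothing on the right side bears one as drawn.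

So what has to happen? C8 has to leave N3 and end up on C2. Neighbour counts make this concrete: in the left structure N3 has two neighbours, C8 and C2, and C2 has one; in the right structure C2 has two, C8 and N3, and N3 has one. The two atoms swap roles in the chain. The triple bond between them is drawn on both sides, so it stays off the list of changes. The ester group stays on C8 throughout the drawing, and nothing in the ethyl arm takes part. One molecule rearranges, with C8 as the atom that travels. How high is the saddle point between these two structures?

Energies are electronic, at B3LYP-D3(BJ)/def2-SVP; the barrier is counted from the minimum at the reactant end of the path; each number in a solvent rests on single points at the gas-phase geometries and is set against the gas phase; 0.5 kcal/mol or less counts as about the same. For the hop of C8 from N3 to C2 the calculation gives a barrier of 43.6 kcal/mol in the gas phase. C2 ends as the carbon of the cyano group. For acetonitrile, the conductor-like model raises the barrier by 1.2 kcal/mol; SMD raises it by 0.5 kcal/mol: the second counts as about the same as in the gas phase. C8 keeps its two hydrogens at both ends of the step. For toluene, the conductor-like model raises the barrier by 0.7 kcal/mol; SMD raises it by 0.1 kcal/mol: the second counts as about the same as in the gas phase. Acetonitrile and toluene leave the barrier about where the other does, 0.5 kcal/mol apart, both in the conductor-like model. The charges are IAO charges. The labelled atoms are C8, the methylene carbon next to the ester carbonyl, and N3 and C2, the nitrogen and carbon of the isocyano group as drawn; at them C8-C2 forms and C8-N3 breaks. At the transition state the labelled atoms bear about as much charge, signs aside, as at the reactant end of the path. Take 100 steps computed alike whose labelled atoms bear about as much charge, signs aside, at the transition state: acetonitrile in the conductor-like model lowers the barrier in 47 of them, leaves it about the same in 35 and raises it in 18; this step is among the 18 with the higher barrier; in SMD acetonitrile leaves this step's barrier about the same.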